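Groups first, straight off the drawing `COC(=O)[N-:7]/[N+:8](C)=[N:1]/C.N#CC[CH:3]=[CH2:5]>>COC(=O)[N:7]1[N:8](C)[N:1](C)[C@@H:3](CC#N)[CH2:5]1`: N7 carries a methoxycarbonyl group, N8 and N1 carry one methyl group each, C3 of the alkene carries a cyanomethyl group and one hydrogen, and C5 is a bare methylene end. The step drawn here, read from left to right, is a 1,3-dipolar cycloaddition of an azimine to an alkene.

The azimine `COC(=O)[N-:7]/[N+:8](C)=[N:1]/C` is a chain of three nitrogens running N7, N8, N1, with the formal minus on N7, the formal plus on N8, and a double bond N1-N8. Its partner `N#CC[CH:3]=[CH2:5]` is a terminal alkene with the double bond C3-C5. Two bonds form: N1-C3 joins the methyl-bearing end nitrogen to the substituted alkene carbon, and N7-C5 joins the other end nitrogen to the methylene end. N1-N8 drops to a single bond, and C3-C5 drops to a single bond. The product `COC(=O)[N:7]1[CH2:5][C@H:3](CC#N)[N:1](C)[N:8]1C` has a new five-membered ring of three nitrogens and two carbons, and its formal charges are gone. C3 is now a stereocentre, bearing N1, C5, the cyanomethyl group and its hydrogen.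

Measured from the separated molecules, the two barriers share one level, B3LYP-D3(BJ)/def2-SVP in the gas phase, which also gave geometries and harmonic frequencies; in this class two molecules meet at the saddle point. Vibrations keep half a quantum each even at absolute zero: the zero-point energy; its change on the way to the saddle point goes into the barrier. In electronic energy the barrier is 3.9 kcal/mol, with zero-point energy 5.6 kcal/mol: this step's correction comes to +1.7 kcal/mol. The class is counted over 198 steps: their median correction is +1.6 kcal/mol, and four in five of them fall between +1.2 kcal/mol and +2.0 kcal/mol; the step told here lies inside that range. An estimate for a further step of the class: its electronic barrier and 1.6 kcal/mol on top, give or take 0.4 kcal/mol; at least four counted steps in five bear that out. This step's own sum, 5.5 kcal/mol, misses the computed 5.6 kcal/mol by 0.1 kcal/mol: inside the margin. This step's numbers are for its endo transition state. B3LYP-D3(BJ)/def2-SVP puts this step's electronic barrier too low: on the same geometries ωB97M-V/def2-TZVP gives 12.0 kcal/mol.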